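A: The bonds to make and break can be read off `CO/[C:9](=[N:1]\C)[N-:3][N+:5]#[C:4]C1CCCC1>>CO[c:9]1[n:1](C)[c:4](C2CCCC2)[n:5][n:3]1`: as drawn, C4-N1 forms and no bond breaks.
B: What else is rearranged?
A: In the reactant `C/[N:1]=[C:9](/[N-:3][N+:5]#[C:4]C1CCCC1)OC`, as drawn, C4-N5 is a triple bond, N3-C9 a single bond and C9-N1 a double bond, with a negative formal charge on N3 and a positive one on N5. In the product each of these bonds lies in the ring.
B: What ring is that?
A: The product `CO[c:9]1[n:3][n:5][c:4](C2CCCC2)[n:1]1C` carries a five-membered ring of two carbons and three nitrogens, with a methoxy group on one ring carbon and a methyl group on a ring nitrogen.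
B: And what varies from member to member?
A: Only the group on C4, the carbon that takes up the new bond. The methoxy group on C9 and the methyl group on N1 stand in every member.
B: Can the twelve be sorted from the drawings alone?
A: Yes, by the atom that joins the group to C4. In five members it is a carbon with only single bonds: cyclopentyl, propyl, tert-butyl, methoxymethyl and (methoxycarbonyl)methyl, the one drawn as `C/[N:1]=[C:9](/[N-:3][N+:5]#[C:4]CC(=O)OC)OC`. In seven it is a carbon of a benzene or furan ring: phenyl, 2-fluorophenyl, 3-fluorophenyl, 4-fluorophenyl, 4-(trifluoromethyl)phenyl, 2-furyl and 3-furyl. In 2-fluorophenyl the fluorine stands next to the ring carbon joined to C4, and the two furyl members differ in which ring carbon is joined to C4.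
B: How high is the climb to the transition state, and does this sorting show up in it?
A: For the energies, unless the sentence names something else, read every energy as electronic energy at ωB97M-V/def2-TZVP on geometries from B3LYP-D3(BJ)/def2-SVP in the gas phase and every barrier as measured from the minimum at the reactant end of the path. Start with a pair from the two groups: the barrier in electronic energy above the minimum at the reactant end of the path at ωB97M-V/def2-TZVP//B3LYP-D3(BJ)/def2-SVP in the gas phase for the cyclopentyl member, 4.2 kcal/mol, and that for the phenyl member, 4.9 kcal/mol, are about the same. The next pair also crosses the groups: the barrier in electronic energy above the minimum at the reactant end of the path at ωB97M-V/def2-TZVP//B3LYP-D3(BJ)/def2-SVP in the gas phase for the methoxymethyl member, 4.3 kcal/mol, and that for the 3-fluorophenyl member, 4.6 kcal/mol, are about the same. Within the group joined through a singly bonded carbon, the barrier in electronic energy above the minimum at the reactant end of the path at ωB97M-V/def2-TZVP//B3LYP-D3(BJ)/def2-SVP in the gas phase for the propyl member, 5.3 kcal/mol, is higher than that for the (methoxycarbonyl)methyl member, 3.3 kcal/mol.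
B: And among the benzene and furan rings?
A: There, the barrier in electronic energy above the minimum at the reactant end of the path at ωB97M-V/def2-TZVP//B3LYP-D3(BJ)/def2-SVP in the gas phase for the 3-furyl member, 3.9 kcal/mol, is lower than that for the 2-fluorophenyl member, 5.0 kcal/mol. Two phenyl members bear a substituent opposite the carbon joined to C4, and for them the barrier in electronic energy above the minimum at the reactant end of the path at ωB97M-V/def2-TZVP//B3LYP-D3(BJ)/def2-SVP in the gas phase for the 4-(trifluoromethyl)phenyl member, 4.6 kcal/mol, and that for the 4-fluorophenyl member, 4.7 kcal/mol, are about the same. One more pair crosses the groups: the barrier in electronic energy above the minimum at the reactant end of the path at ωB97M-V/def2-TZVP//B3LYP-D3(BJ)/def2-SVP in the gas phase for the tert-butyl member, 3.2 kcal/mol, and that for the 2-furyl member, 3.5 kcal/mol, are about the same. All twelve span a range of 2.1 kcal/mol between the lowest and the highest value of the barrier in electronic energy above the minimum at the reactant end of the path at ωB97M-V/def2-TZVP//B3LYP-D3(BJ)/def2-SVP in the gas phase in the series.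
B: Now the reaction energy. Give me some members.
A: Closing the ring gives a reaction energy of -53.4 kcal/mol in electronic energy between the minima at the two ends of the path at ωB97M-V/def2-TZVP//B3LYP-D3(BJ)/def2-SVP in the gas phase for the cyclopentyl member. Beside that stands a reaction energy of -63.9 kcal/mol in electronic energy between the minima at the two ends of the path at ωB97M-V/def2-TZVP//B3LYP-D3(BJ)/def2-SVP in the gas phase for the (methoxycarbonyl)methyl member. Then comes a reaction energy of -57.1 kcal/mol in electronic energy between the minima at the two ends of the path at ωB97M-V/def2-TZVP//B3LYP-D3(BJ)/def2-SVP in the gas phase for the tert-butyl member. The calculation also has a reaction energy of -60.1 kcal/mol in electronic energy between the minima at the two ends of the path at ωB97M-V/def2-TZVP//B3LYP-D3(BJ)/def2-SVP in the gas phase for the 3-furyl member.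
B: Does the reaction energy go along with the barrier here?
A: Among the twelve members, in ten of the fourteen pairs that differ in both, the lower barrier in electronic energy above the minimum at the reactant end of the path at ωB97M-V/def2-TZVP//B3LYP-D3(BJ)/def2-SVP in the gas phase goes with the lower reaction energy between the minima at the two ends of the path, in the other four with the higher: the two do not go one way together; in eight further pairs the barrier differs though the reaction energy does not. Turning to the new bond, bond orders are Wiberg bond orders in the IAO basis, at B3LYP-D3(BJ)/def2-SVP.
B: How far has C4-N1 come at the transition state?
A: The transition state is early in all twelve members. Take two members from the sorting: C4-N1 stands at 10% of its change in bond order at the transition state of the (methoxycarbonyl)methyl member, and C4-N1 stands at 13% of its change in bond order at the transition state of the 2-fluorophenyl member.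
B: And the distance between C4 and N1 in those two?
A: The optimised structures have C4-N1 measuring 2.48 Å at the transition state of the (methoxycarbonyl)methyl member and C4-N1 measuring 2.44 Å at the transition state of the 2-fluorophenyl member.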